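Student: Which bonds have to be made and broken in `CC(C)[C:10]([C:3](C)=[O:8])=[C:7]=[O:2].[CH:1]#[CH:6]>>CC(C)[c:10]1[c:3](C)[o:8][cH:1][cH:6][c:7]1=[O:2]`, and what sits at the reacting atoms?

Tutor: The bonds to be made are O8-C1 and C7-C6, and every other change is a change of bond order in a bond that stays. As drawn, from left to right, this step is a [4+2] cycloaddition of an alpha-oxoketene with an alkyne to a 4H-pyran-4-one. In the alpha-oxoketene, O2 is doubly bonded to C7 and C7 is doubly bonded to C10. C10 carries an isopropyl group and an acetyl group, whose carbonyl is C3 and O8, with a methyl group on C3. The alkyne is ethyne: C1 and C6 are joined by a triple bond, and each bears one hydrogen. O8, the acetyl oxygen, bonds to C1, and C7, the ketene carbon, bonds to C6. O8-C3 drops to a single bond. C10-C7 drops to a single bond. C3-C10 rises to a double bond. C1-C6 is triple in the alkyne and double in the product. The ring of the product has six atoms: O8, C1, C6, C7, C10 and C3.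

A barrier is counted from the separated molecules; the geometries are those optimised in the gas phase, and a solvent model enters by single-point energies on them; the level is B3LYP-D3(BJ)/def2-SVP throughout, and the kind of energy is electronic. From the gas phase to a conductor-like polarizable continuum model of toluene this step's barrier goes from 18.7 kcal/mol to 20.2 kcal/mol, and the shift is +1.5 kcal/mol. Among the steps counted for the class, 277 in all, the barrier shifts by a median of +1.4 kcal/mol, in eight of ten steps by +0.8 kcal/mol to +1.8 kcal/mol; this step is one of the counted; it lies within that span. For a further step that belongs to this class, the barrier in the gas phase plus 1.4 kcal/mol serves as the estimate of the one in the conductor-like model of toluene, in most cases within 0.6 kcal/mol (so far does the span reach from its median); no error of a continuum model is in that margin, only the spread of the shift. On the present step 18.7 kcal/mol plus 1.4 kcal/mol comes out at 20.1 kcal/mol, and the calculation in the conductor-like model of toluene has 20.2 kcal/mol; the gap, 0.1 kcal/mol, lies inside the margin; the barrier in the gas phase, left as it is, lies 1.5 kcal/mol from the value computed in the conductor-like model of toluene.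

How often such an estimate holds was counted on some computed cases of the class; for further cases it may hold less often.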